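How high is the barrier of this step, and how far does the number differ from level to level?

Let us start with the reactant, `CC(=O)c1ccc([C:9]2=[C:7](C)[C:10](=[O:3])[C:5](=[O:1])[O:2]2)cc1`, and read the groups around its ring before we touch any energy. The ring has five atoms: O2, C5, C10, C7 and C9. C5 sits between O2 and C10 and carries O1 as a carbonyl oxygen. C10, right beside it, carries O3, again as a carbonyl oxygen, so two carbonyl groups stand side by side. C7 bears a methyl group, and C9 bears a benzene ring that carries an acetyl group. C9 and C7 are joined by the ring's carbon-carbon double bond, and O2 links C9 back to C5.

Now the step as drawn: `CC(=O)c1ccc([C:9]2=[C:7](C)[C:10](=[O:3])[C:5](=[O:1])[O:2]2)cc1>>CC(=O)c1ccc([C:9]([C:7](C)=[C:10]=[O:3])=[O:2])cc1.[C-:5]#[O+:1]`. Two bonds break, O2-C5 and C5-C10, and C5 leaves with O1. In the part that remains, C7-C9 drops to a single bond, C10-C7 rises to a double bond and O2-C9 rises to a double bond; in the part that leaves, C5-O1 rises to a triple bond. As drawn, from left to right, this step is a loss of carbon monoxide from a furan-2,3-dione to an alpha-oxoketene.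

The saddle point and the minima on both sides were optimised at B3LYP-D3(BJ)/def2-SVP in the gas phase. B3LYP-D3(BJ)/6-31G(d) and M06-2X/def2-TZVP are single points on those geometries. That leaves three plain questions. How high does the saddle point stand above the reactant? What does each single point give for the same structures? And what separates the two sides once the products stand apart?

For all that comes now, energies are given in electronic energy at B3LYP-D3(BJ)/def2-SVP in the gas phase, unless something else is named, and a barrier is counted from the reactant at its lowest located minimum. The step has a barrier in electronic energy above the reactant at its lowest located minimum at B3LYP-D3(BJ)/def2-SVP in the gas phase that comes to 35.7 kcal/mol. The first single point yields a barrier in electronic energy above the reactant at its lowest located minimum at B3LYP-D3(BJ)/6-31G(d)//B3LYP-D3(BJ)/def2-SVP in the gas phase that comes to 33.7 kcal/mol. The second single point yields a barrier in electronic energy above the reactant at its lowest located minimum at M06-2X/def2-TZVP//B3LYP-D3(BJ)/def2-SVP in the gas phase that comes to 34.6 kcal/mol.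

Now the two sides of the reaction. The optimised structures give a reaction energy of 25.0 kcal/mol in electronic energy between the separate, relaxed molecules of the two sides at B3LYP-D3(BJ)/def2-SVP in the gas phase. Next comes a reaction energy of 24.3 kcal/mol in electronic energy between the separate, relaxed molecules of the two sides at B3LYP-D3(BJ)/6-31G(d)//B3LYP-D3(BJ)/def2-SVP in the gas phase. Then comes a reaction energy of 16.7 kcal/mol in electronic energy between the separate, relaxed molecules of the two sides at M06-2X/def2-TZVP//B3LYP-D3(BJ)/def2-SVP in the gas phase.

Last, the barrier differences, taken in the same order. Set against B3LYP-D3(BJ)/def2-SVP, B3LYP-D3(BJ)/6-31G(d)//B3LYP-D3(BJ)/def2-SVP lowers the barrier, counted from the reactant at its lowest located minimum, by 1.9 kcal/mol, both in electronic energy in the gas phase. For the second single point, set against B3LYP-D3(BJ)/def2-SVP, M06-2X/def2-TZVP//B3LYP-D3(BJ)/def2-SVP lowers the barrier, counted from the reactant at its lowest located minimum, by 1.1 kcal/mol, both in electronic energy in the gas phase.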